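`CC(C)(C)O[C@H:5]1[CH:2]=[CH:8][CH2:3]1>>CC(C)(C)O/[CH:5]=[CH:2]/[CH:8]=[CH2:3]`

`c1ccc(O[C@@H:5]2[CH:2]=[CH:8][CH2:3]2)cc1>>c1ccc(O/[CH:5]=[CH:2]/[CH:8]=[CH2:3])cc1`

Read from left to right, both reactions drawn here are of one class: each is an electrocyclic ring opening of a cyclobutene.

One group is swapped between the two structures: the tert-butoxy member carries a tert-butoxy group on C5, and the phenoxy member carries a phenoxy group on that same carbon. The rest of the drawing is identical, except that C5 is drawn with opposite configurations in the two reactants, which does not affect the barriers. Each reactant is a four-membered all-carbon ring, running C5, C2, C8, C3 and back to C5, with its double bond at C2-C8 and a methylene at C3. C5 holds one hydrogen and the ether oxygen, and it is bonded to both C2 and C3. In both reactions the bond that breaks is C5-C3, which opens the ring. C5-C2 rises to a double bond, C8-C3 rises to a double bond, and C2-C8 drops to a single bond. The changed group therefore sits directly on a reacting atom: C5 is one end of the breaking bond, and the oxygen links the group to it. Each product is an open chain of four carbons, a diene with C3 as its terminal methylene. The ether oxygen stays on the opposite end of the chain, at C5, and C5-C2 is drawn trans.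

The barriers are given at B3LYP-D3(BJ)/def2-SVP, in the gas phase, all of them; both kinds of energy are computed on one set of geometries, optimised at B3LYP-D3(BJ)/def2-SVP, with the harmonic frequencies from there; two barriers that lie 1.0 kcal/mol or less apart count as too close to call; for either member a barrier is the height above the reactant at its lowest located minimum; 298.15 K and 1 atm, ideal gas, are the conditions of the free energies.

The tert-butoxy member comes to a barrier of 23.4 kcal/mol in electronic energy, the phenoxy member to one of 27.0 kcal/mol: the tert-butoxy member has the lower barrier, by 3.6 kcal/mol.

In free energy one finds a barrier of 21.6 kcal/mol for the tert-butoxy member and of 25.4 kcal/mol for the phenoxy member, a gap of 3.8 kcal/mol with the tert-butoxy member as the lower.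

The barriers move by -1.8 kcal/mol for the tert-butoxy member and by -1.6 kcal/mol for the phenoxy member between electronic energy and free energy; taken as the phenoxy member's barrier less the tert-butoxy member's, the gap is +3.6 kcal/mol in electronic energy and +3.8 kcal/mol in free energy, a move of 0.2 kcal/mol.

For the 177 pairs counted in this class, which 120 reactions make up, the median size of a barrier's move is 1.7 kcal/mol, that of a gap's move 0.4 kcal/mol; 0.7 kcal/mol or less is the move of eight gaps in ten; counted over the 110 pairs whose gap is called in electronic energy: the same order in free energy in 100, the other order in none, too close to call in 10; the count takes in this pair too.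

For a further pair of this class, the gap in electronic energy stands for the gap in free energy, give or take 0.7 kcal/mol in eight cases of ten; against a gap's 0.4 kcal/mol, a barrier's own median move is 1.7 kcal/mol: twice as much or more; these numbers are on the change of the kind of energy alone, not on how true the harmonic treatment is.

For this pair the gap's move is 0.2 kcal/mol: within the 0.7 kcal/mol that covers eight cases of ten; the order of the two holds, with the tert-butoxy member the lower in electronic energy as in free energy.

How often such an estimate holds was counted on some computed cases of the class; for further cases it may hold less often.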